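What exactly changes between the two structures of this step, atom by atom?

Start with the groups on the reacting atoms, which anyone can read off the drawing: `C[SiH:3](C)[C:6](c1cccc([N+](=O)[O-])c1)=[O:1]>>C[SiH:3](C)[O:1][C:6]c1cccc([N+](=O)[O-])c1`. The step drawn here, read from left to right, is a 1,2-shift of silicon from carbon to oxygen in an acylsilane.

On the left stands the acylsilane `C[SiH:3](C)[C:6](=[O:1])c1cccc([N+](=O)[O-])c1`. Si3 carries two methyl groups and one hydrogen, and its fourth bond goes to C6. C6 is the carbonyl carbon: it is double-bonded to O1 and also carries a benzene ring, whose nitro group stands meta to C6. That nitro group is drawn with a positively charged nitrogen and a negatively charged oxygen. O1 has C6 as its one neighbour on this side.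

On the right stands `C[SiH:3](C)[O:1][C:6]c1cccc([N+](=O)[O-])c1`, an isomer of the reactant. The new bond is Si3-O1, and Si3-C6 is lost. C6-O1 drops to a single bond. O1 now links Si3 and C6, with two single bonds and no formal charge. C6 is a carbene carbon: it has two neighbours as drawn, O1 and the ring carbon, and it bears no hydrogen. Si3 has O1 as its fourth neighbour, beside the two methyl groups and the hydrogen.

The comparison is of electronic energies in the gas phase; one set of geometries, optimised at B3LYP-D3(BJ)/def2-SVP, serves both levels; each reaction energy is taken between the reactant and the product, each at its lowest located minimum. The reaction energy of this step is 23.7 kcal/mol at M06-2X/def2-TZVP, 24.3 kcal/mol at ωB97M-V/def2-TZVP: the reaction energy shifts by +0.6 kcal/mol. In this class, with 105 steps counted, the same change of level shifts the reaction energy by +0.6 kcal/mol in the median, by +0.3 kcal/mol to +0.8 kcal/mol in eight of ten; among those counted, this step lies inside that span. As to a further step of the class, add 0.6 kcal/mol to the value at M06-2X/def2-TZVP, and the result estimates that step's reaction energy at ωB97M-V/def2-TZVP, give or take 0.3 kcal/mol, as far as that span reaches from the median; that margin is on the change of level alone. Worked on this step, 23.7 kcal/mol plus 0.6 kcal/mol makes 24.3 kcal/mol: the value at ωB97M-V/def2-TZVP, to the tenth.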